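A: Start with what sits on the reacting atoms in `Clc1cccc([C:4]2=[C:8](Cl)[CH2:3][C:9](=[O:5])[CH2:7]2)c1>>[O+:5]#[C-:9].Clc1cccc([C:4]([C:8](Cl)=[CH2:3])=[CH2:7])c1`. C9 carries the ketone oxygen O5 and stands between the two methylene carbons C3 and C7. C8 bears a chlorine, C4 bears the chlorinated aryl ring, and a ring double bond joins C4 and C8.

B: And what changes?

A: The drawn ring has five atoms, and it opens. C3-C9 breaks and C7-C9 breaks. C3-C8 rises to a double bond, C4-C7 rises to a double bond, C9-O5 rises to a triple bond, and C8-C4 drops to a single bond. O5 leaves with C9 as `[C-]#[O+]`, and the diene `C=C(Cl)C(=C)c1cccc(Cl)c1` remains.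

A: The step drawn here, read from left to right, is a cheletropic loss of carbon monoxide from a cyclic ketone to a diene.

B: What would one expect for the height from the structures alone?

A: The forecaster reasoned that two strong carbon-carbon single bonds must stretch together. It judged that the substituents on C4 and C8 would lower the climb only slightly.

B: And the energy of the products?

A: The forecaster judged the trade of bonds to be nearly balanced. It expected some gain from conjugation of the diene with the aryl ring and the chlorine. It concluded that the step should be uphill in electronic energy.

B: How high is the saddle point in the calculation?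

A: First the convention: the level is ωB97M-V/def2-TZVP//B3LYP-D3(BJ)/def2-SVP in the gas phase and the energies are given in electronic energy, unless something else is named; a barrier is counted from the reactant at its lowest located minimum. The calculation gives a barrier in electronic energy above the reactant at its lowest located minimum at ωB97M-V/def2-TZVP//B3LYP-D3(BJ)/def2-SVP in the gas phase that comes to 57.2 kcal/mol. As to the climb, the blind forecast of 48.0 kcal/mol for the barrier in electronic energy above the reactant at its lowest located minimum at ωB97M-V/def2-TZVP//B3LYP-D3(BJ)/def2-SVP in the gas phase lies 9.2 kcal/mol under the calculated value.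

B: What happens as the bare electronic energy gives way to other kinds?

A: Zero-point energy brings a barrier in electronic energy with zero-point energy above the reactant at its lowest located minimum at ωB97M-V/def2-TZVP//B3LYP-D3(BJ)/def2-SVP in the gas phase that comes to 54.4 kcal/mol. For enthalpy the calculation has a barrier in enthalpy above the reactant at its lowest located minimum at ωB97M-V/def2-TZVP//B3LYP-D3(BJ)/def2-SVP in the gas phase that comes to 54.8 kcal/mol. Free energy enters as a barrier in free energy (harmonic, 1 atm) above the reactant at its lowest located minimum at ωB97M-V/def2-TZVP//B3LYP-D3(BJ)/def2-SVP in the gas phase that comes to 54.2 kcal/mol. The treatment of low modes gives a barrier in free energy (low modes after Grimme, 1 atm) above the reactant at its lowest located minimum at ωB97M-V/def2-TZVP//B3LYP-D3(BJ)/def2-SVP in the gas phase that comes to 54.3 kcal/mol.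

B: And the standard state?

A: A standard state says at which reference concentration of each dissolved species a free energy is counted. The two routes end at a barrier in free energy (harmonic, 1 M) above the reactant at its lowest located minimum at ωB97M-V/def2-TZVP//B3LYP-D3(BJ)/def2-SVP in the gas phase that comes to 54.2 kcal/mol and at a barrier in free energy (low modes after Grimme, 1 M) above the reactant at its lowest located minimum at ωB97M-V/def2-TZVP//B3LYP-D3(BJ)/def2-SVP in the gas phase that comes to 54.3 kcal/mol.

B: Same geometries, other levels?

A: Keeping the structures of the saddle point and of the minima on both sides as B3LYP-D3(BJ)/def2-SVP gave them, the barrier in electronic energy above the reactant at its lowest located minimum in the gas phase is 56.4 kcal/mol at B3LYP-D3(BJ)/def2-SVP, 54.8 kcal/mol at M06-2X/6-311+G(d,p), 60.0 kcal/mol at ωB97X-D/6-311+G(d,p), 64.2 kcal/mol at ωB97X-D/def2-SVP and 57.2 kcal/mol at ωB97M-V/def2-TZVP. Taking the geometry's own level as the reference, in electronic energy in the gas phase, the change from B3LYP-D3(BJ)/def2-SVP to M06-2X/6-311+G(d,p)//B3LYP-D3(BJ)/def2-SVP lowers the barrier, counted from the reactant at its lowest located minimum, by 1.6 kcal/mol. On the same reference, in electronic energy in the gas phase, the change from B3LYP-D3(BJ)/def2-SVP to ωB97X-D/6-311+G(d,p)//B3LYP-D3(BJ)/def2-SVP raises the barrier, counted from the reactant at its lowest located minimum, by 3.5 kcal/mol. The last comparison is this: in electronic energy in the gas phase, the change from B3LYP-D3(BJ)/def2-SVP to ωB97X-D/def2-SVP//B3LYP-D3(BJ)/def2-SVP raises the barrier, counted from the reactant at its lowest located minimum, by 7.8 kcal/mol.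

B: Where does the step lead?

A: The path ends at a reaction energy in electronic energy between the minima at the two ends of the path at ωB97M-V/def2-TZVP//B3LYP-D3(BJ)/def2-SVP in the gas phase that comes to 24.5 kcal/mol. The geometry's own level has a reaction energy in electronic energy between the minima at the two ends of the path at B3LYP-D3(BJ)/def2-SVP in the gas phase that comes to 29.7 kcal/mol. Separation gives a reaction energy in electronic energy between the separate, relaxed molecules of the two sides at ωB97M-V/def2-TZVP//B3LYP-D3(BJ)/def2-SVP in the gas phase that comes to 25.7 kcal/mol. The blind forecast of 7.0 kcal/mol for the reaction energy in electronic energy between the separate, relaxed molecules of the two sides at ωB97M-V/def2-TZVP//B3LYP-D3(BJ)/def2-SVP in the gas phase lies 18.7 kcal/mol under the calculated value.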